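Take the step as drawn, and keep your eye on the labels: `C[C@H]1[C@H](C)[C@@H:3]2[N:2]=[N:8][C@H:6]1[CH:4]=[N:7]2>>C[C@H]1[C@H](C)[CH:3]=[N:7][CH:4]=[CH:6]1.[N:8]#[N:2]`. The step drawn here, read from left to right, is a retro-Diels-Alder loss of dinitrogen from the bicyclic adduct of an azine and an alkene. What sits at the reacting atoms? C3 and C6 are the two bridgeheads, and each carries one hydrogen. Next to each of them stands a ring carbon bearing a methyl group, and these two methyl-bearing carbons are bonded to each other. C6 is also bonded to C4, which carries one hydrogen and a double bond to N7; N7 closes on C3. N2 and N8 carry nothing but each other and their bridgeheads: N2 on C3, N8 on C6. What do you have on the product side? Two molecules. One is dinitrogen, `[N:8]#[N:2]`, made of N2 and N8. The other is `C[C@@H]1[CH:6]=[CH:4][N:7]=[CH:3][C@H]1C`, a six-membered ring of C3, N7, C4, C6 and the two methyl-bearing carbons. Which bonds are gone? C6-N8 breaks and N2-C3 breaks. Which are new? No pair of atoms that was apart on the left is joined on the right. N8-N2, double on the left, stands triple on the right. C3-N7 rises to a double bond, C6-C4 rises to a double bond, and N7-C4 drops to a single bond. Both levels are run on one set of geometries, from B3LYP-D3(BJ)/def2-SVP; a reaction energy is the difference between the separate, relaxed molecules of the two sides; all energies are electronic energies in the gas phase. This step's reaction energy reads -29.4 kcal/mol at B3LYP-D3(BJ)/def2-SVP and -35.1 kcal/mol at B3LYP-D3(BJ)/def2-TZVP: the reaction energy shifts by -5.7 kcal/mol. Over 538 counted steps of this class, the same change of level shifts the reaction energy by -5.9 kcal/mol in the median, by -6.4 kcal/mol to -5.3 kcal/mol in eight of ten; among those counted, this step lies inside that span. Given a further step of the class, take 5.9 kcal/mol off the value at B3LYP-D3(BJ)/def2-SVP, and the result estimates that step's reaction energy at B3LYP-D3(BJ)/def2-TZVP, usually to within 0.6 kcal/mol, that span's farthest reach from its median; it is the shift's spread that the margin measures: how near either level comes to the true value is another matter. This step by the rule: -29.4 kcal/mol less 5.9 kcal/mol comes to -35.3 kcal/mol, where B3LYP-D3(BJ)/def2-TZVP gives -35.1 kcal/mol; the difference, 0.2 kcal/mol, is inside the margin.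

How often such an estimate holds was counted on some computed cases of the class; for further cases it may hold less often.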